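How high is the barrier in this step, and how far have the breaking bonds stretched at its top?

Good question, and we can take it slowly. Begin with what the forecaster could see, and what not: the drawn structures and the bonds that change were in view, and no number of the calculation was. So let us look at the same drawing. Here is the step: `C[n:8]1[n:9][n:6][c:3](-c2ccccc2-c2cc(F)cc(F)c2)[n:5]1>>C[N-:8][N+:5]#[C:3]c1ccccc1-c1cc(F)cc(F)c1.[N:9]#[N:6]`. As drawn, from left to right, this step is a loss of dinitrogen from a 2,5-disubstituted tetrazole to a nitrile imine.

The ring on the left has five atoms. Going round it, one meets C3, N5, N8, N9 and N6. The methyl group stands on N8. C3 carries a phenyl ring, and the ring carbon next to that link bears a difluorophenyl ring. Two bonds break, C3-N6 and N8-N9. N9 and N6 leave as dinitrogen, drawn with a triple bond. The open chain on the right keeps C3, N5 and N8, with a triple bond drawn between C3 and N5, a formal positive charge on N5 and a formal negative charge on N8.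

From those structures the forecaster reasoned toward its numbers. It reasoned that the electron sextet of the ring would be the main cost of the step. It thought the strong triple bond of dinitrogen would be the main repayment. The forecaster judged the charge-separated nitrile imine to be a high-energy species, so it expected the step as a whole to run well uphill. The forecaster thought that the aryl group on C3 could conjugate with the forming nitrile carbon and lower the barrier somewhat. It reasoned that the fluorines would largely cancel that help. For an uphill step the forecaster concluded that the transition state should be late. Both breaking bonds should then stand well beyond their ring values.

Now let us open the calculation and take the ring bonds one at a time, starting from the bottom of the path. The optimised reactant has C3-N6 at 1.36 Å at the reactant end of the path and N8-N9 at 1.33 Å. At the top, next comes C3-N6 at 1.80 Å at the transition state. The forecast of 2.10 Å for C3-N6 came out 0.30 Å too long. For the other breaking bond, the calculation has N8-N9 at 2.14 Å. The forecast of 1.95 Å for N8-N9 came out 0.19 Å too short.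

Lengths alone give one view of that structure, and we need a second. By bond order is meant the Wiberg bond order in the IAO basis, by charge the IAO charge, at B3LYP-D3(BJ)/def2-SVP. With that measure, the two breaking bonds show a bond order of 0.53 for C3-N6 at the transition state and a bond order of 0.34 for N8-N9. The two remaining bonds to watch show a bond order of 1.82 for C3-N5 and a bond order of 2.50 for N9-N6. The atom to watch for charge is N8, the one drawn with the formal negative charge on the right. The calculation places N8 with a charge of 0.15 e at the reactant end of the path, and next comes N8 with a charge of -0.17 e at the transition state.

How far along does all this put the two bonds? C3-N6 stands at 61% of its change in bond order, and N8-N9 stands at 74% of its change in bond order. The two breaking bonds have made 68% of their change in bond order on average. The same structure carries a synchronicity of 0.90 at the transition state. The blind forecast that the transition state would be late holds: the transition state is late.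

That leaves the first half of your question, the energies. The level is PBE0-D3(BJ)/def2-SVP//B3LYP-D3(BJ)/def2-SVP in the gas phase and the energies are given in enthalpy, unless something else is named; a barrier is counted from the minimum at the reactant end of the path. For the two ends of the step, the calculation has a reaction energy in enthalpy between the minima at the two ends of the path at PBE0-D3(BJ)/def2-SVP//B3LYP-D3(BJ)/def2-SVP in the gas phase that comes to 29.5 kcal/mol. Now the climb itself, across the methods used. The barrier in enthalpy above the minimum at the reactant end of the path in the gas phase, always with the saddle point and the minima on both sides as optimised at B3LYP-D3(BJ)/def2-SVP, comes to 39.1 kcal/mol at B3LYP-D3(BJ)/def2-SVP, 35.8 kcal/mol at B3LYP-D3(BJ)/def2-TZVP, 47.6 kcal/mol at ωB97M-V/def2-TZVP, 47.8 kcal/mol at ωB97X-D/def2-TZVP and 48.0 kcal/mol at PBE0-D3(BJ)/def2-SVP. The blind forecast of 40.5 kcal/mol for the barrier in enthalpy above the minimum at the reactant end of the path at PBE0-D3(BJ)/def2-SVP//B3LYP-D3(BJ)/def2-SVP in the gas phase came out 7.5 kcal/mol too low. For steps of this kind the more reliable ωB97M-V/def2-TZVP puts the reaction energy about 8 kcal/mol lower than PBE0-D3(BJ)/def2-SVP does, which would make it about +22 kcal/mol in enthalpy for this step.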